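On the nitrone `C=CC[N+:8](=[CH2:5])[O-:9]`, N8 carries an allyl group, a double bond to the methylene end C5, and the oxygen O9. N8 bears the positive formal charge and O9 the negative one. On the alkene `C/[CH:4]=[CH:3]/C=O`, C4 carries a methyl group and C3 an aldehyde group, and these two groups stand trans across the C4-C3 double bond as drawn. The whole step is drawn as `C=CC[N+:8](=[CH2:5])[O-:9].C/[CH:4]=[CH:3]/C=O>>C=CC[N:8]1[CH2:5][C@@H:4](C)[C@H:3](C=O)[O:9]1`.

The step drawn here, read from left to right, is a 1,3-dipolar cycloaddition of a nitrone to an alkene.

Which atoms of one molecule meet which atoms of the other? In the nitrone, C5 and O9 are the two ends of the chain C5, N8, O9. In the alkene, the two ends are C4 and C3. The methylene end meets the carbon that bears the methyl group, and the oxygen meets the carbon that bears the aldehyde group. Two bonds form: C5-C4 and O9-C3.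

What becomes of the double bonds between these atoms? C5-N8 drops to a single bond, and C4-C3 drops to a single bond. The double bond of the allyl group and that of the aldehyde group are drawn the same on both sides.

What is new in the product? `C=CC[N:8]1[CH2:5][C@@H:4](C)[C@H:3](C=O)[O:9]1` holds a five-membered ring of one nitrogen, one oxygen and three carbons, and it carries no formal charge. N8 keeps its allyl group, C4 holds its methyl group and one hydrogen, and C3 holds its aldehyde group and one hydrogen. C4 and C3 are both drawn as stereocentres.

What shape does the step take at the saddle point? There C5, C4, C3, O9 and N8 form a ring of five atoms, and the transition state is exo, with the aldehyde's carbonyl group s-cis to the reacting C4-C3 double bond.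

How high is the barrier of this step?

Both barriers are electronic energies in the gas phase, counted from the separated molecules, on geometries from B3LYP-D3(BJ)/def2-SVP. At B3LYP-D3(BJ)/def2-SVP this step's barrier is 3.6 kcal/mol, at ωB97M-V/def2-TZVP 10.4 kcal/mol: a move by +6.8 kcal/mol. For that change the class's median is +5.3 kcal/mol over 299 steps computed alike; eight of ten lie between +4.1 kcal/mol and +6.8 kcal/mol; this step lies at the upper edge of that span. Add the class's median to a barrier at B3LYP-D3(BJ)/def2-SVP: in eight of ten or more of these steps the sum lay within 1.5 kcal/mol of the barrier at ωB97M-V/def2-TZVP; on a next step of the class allow for as much. Held against this step: the sum, 8.9 kcal/mol, lies 1.5 kcal/mol from the barrier at ωB97M-V/def2-TZVP, 10.4 kcal/mol: inside the allowance.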